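`CC[C:3]([CH:5]=[CH2:7])=[CH2:2].C[C:9](C)=[CH:1][N+](=O)[O-]`

The ring of atoms in which the bonds change has six members, C2, C3, C5 and C7 from one molecule and C9 and C1 from the other, as the reaction shows: `CC[C:3]([CH:5]=[CH2:7])=[CH2:2].C[C:9](C)=[CH:1][N+](=O)[O-]>>CC[C:3]1=[CH:5][CH2:7][C@H:1]([N+](=O)[O-])[C:9](C)(C)[CH2:2]1`. In the product C7 is joined to C1 and C2 is joined to C9, so C7-C1 and C2-C9 are new bonds. C5-C3 rises to a double bond. C7-C5 drops to a single bond, C3-C2 drops to a single bond and C1-C9 drops to a single bond. The nitro group stays on C1, the two methyl groups stay on C9 and the ethyl group stays on C3. The step drawn here, read from left to right, is a Diels-Alder reaction. The transition state in the calculation is exo.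

How high is the barrier of this step? And with one saddle point in hand, which of several correct numbers carries that name: what kind of energy is meant, and from which starting point is it counted?

Take one convention to start: unless something else is named, an energy here is an electronic energy at ωB97M-V/def2-TZVP on geometries from B3LYP-D3(BJ)/def2-SVP in the gas phase and a barrier is counted from the separated molecules. On that footing the calculation finds a barrier of 20.1 kcal/mol at ωB97M-V/def2-TZVP//B3LYP-D3(BJ)/def2-SVP in the gas phase, in electronic energy, above the separated molecules. Now the other terms go on one by one. Vibrations enter next, with a barrier of 21.7 kcal/mol at ωB97M-V/def2-TZVP//B3LYP-D3(BJ)/def2-SVP in the gas phase, in electronic energy with zero-point energy, above the separated molecules. Heat terms then bring a barrier of 21.0 kcal/mol at ωB97M-V/def2-TZVP//B3LYP-D3(BJ)/def2-SVP in the gas phase, in enthalpy, above the separated molecules.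

What a rate constant takes in is the cost of reaching the saddle point at a given temperature, with heat and disorder both counted. The first free-energy figure is a barrier of 35.5 kcal/mol at ωB97M-V/def2-TZVP//B3LYP-D3(BJ)/def2-SVP in the gas phase, in free energy (harmonic, 1 atm), above the separated molecules. A different handling of the vibrations brings a barrier of 36.0 kcal/mol at ωB97M-V/def2-TZVP//B3LYP-D3(BJ)/def2-SVP in the gas phase, in free energy (low modes after Grimme, 1 atm), above the separated molecules. Moving the reference state brings a barrier of 33.6 kcal/mol at ωB97M-V/def2-TZVP//B3LYP-D3(BJ)/def2-SVP in the gas phase, in free energy (harmonic, 1 M), above the separated molecules. With both changes in place, the calculation arrives at a barrier of 34.1 kcal/mol at ωB97M-V/def2-TZVP//B3LYP-D3(BJ)/def2-SVP in the gas phase, in free energy (low modes after Grimme, 1 M), above the separated molecules.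

Each figure up to now starts from the separated molecules. The two partners also form a complex at the reactant end of the path, a minimum and a starting point of its own. Seen from that minimum, the saddle point stands at a barrier of 22.9 kcal/mol at ωB97M-V/def2-TZVP//B3LYP-D3(BJ)/def2-SVP in the gas phase, in electronic energy, above the complex of the two partners. The matching free-energy figure is a barrier of 26.7 kcal/mol at ωB97M-V/def2-TZVP//B3LYP-D3(BJ)/def2-SVP in the gas phase, in free energy (low modes after Grimme, 1 M), above the complex of the two partners.

How far apart do the two zeros lie? Counted from the complex of the two partners the barrier in electronic energy at B3LYP-D3(BJ)/def2-SVP in the gas phase is 4.4 kcal/mol higher than counted from the separated molecules. The depth of the complex is no sharp number here: in a double-zeta basis close partners borrow each other's basis functions, and that lowers both the complex and the transition state by a few kcal/mol against the separated molecules.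

The step has a reaction energy of -42.1 kcal/mol at B3LYP-D3(BJ)/def2-SVP in the gas phase, in electronic energy, between the minima at the two ends of the path. The path closes with a reaction energy of -45.6 kcal/mol at ωB97M-V/def2-TZVP//B3LYP-D3(BJ)/def2-SVP in the gas phase, in electronic energy, between the minima at the two ends of the path.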